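Look at the ring of six atoms in which the bonds change: four carbons of the diene `CS/[CH:3]=[CH:7]/[CH:2]=[CH2:8]`, namely C3, C7, C2 and C8, and the two atoms of the carbonyl group in `c1coc(C[CH:9]=[O:1])n1`, namely C9 and O1. You can read the roles off the drawing. C3 bears the methylthio group, C8 is the methylene end, and C9 bears a methylene link to an oxazole ring.

Which atom of the carbonyl group goes to which end of the diene? You have two choices. Here is the ortho mode, as the endo ortho path draws it: `CS/[CH:3]=[CH:7]/[CH:2]=[CH2:8].c1coc(C[CH:9]=[O:1])n1>>CS[C@@H:3]1[CH:7]=[CH:2][CH2:8][O:1][C@@H:9]1Cc1ncco1`. Its new bonds are C3-C9 and C8-O1. Here is the meta mode, as the endo meta path draws it: `CS/[CH:3]=[CH:7]/[CH:2]=[CH2:8].c1coc(C[CH:9]=[O:1])n1>>CS[C@@H:3]1[CH:7]=[CH:2][CH2:8][C@H:9](Cc2ncco2)[O:1]1`. Its new bonds are C8-C9 and C3-O1. In either mode, C9-O1, C3-C7 and C2-C8 each drop to a single bond, and C7-C2 rises to a double bond.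

Each mode also goes by two names, endo and exo, and that gives you four paths from the same two molecules. Their products, in turn, are endo ortho `CS[C@@H]1C=CCO[C@@H]1Cc1ncco1`, endo meta `CS[C@@H]1C=CC[C@H](Cc2ncco2)O1`, exo meta `CS[C@@H]1C=CC[C@@H](Cc2ncco2)O1` and exo ortho `CS[C@H]1C=CCO[C@@H]1Cc1ncco1`. What is open? How far has each new bond come at each transition state? How high is each barrier? And what goes with the barrier?

One convention comes in here: the charges are IAO charges and the bond orders are of Wiberg's kind, in the IAO basis, at B3LYP-D3(BJ)/def2-SVP. Start with the endo ortho path. C3-C9 has covered 47% of the way to its product bond order at the transition state of the endo ortho path, and C8-O1 has covered 44% of the way to its product bond order. Now swap the mode and keep the name endo. C8-C9 has covered 56% of the way to its product bond order at the transition state of the endo meta path, while C3-O1 has covered 23% of the way to its product bond order. Next, keep the meta mode and change the name to exo. C8-C9 has covered 54% of the way to its product bond order at the transition state of the exo meta path, while C3-O1 has covered 25% of the way to its product bond order. One path is left. C3-C9 has covered 46% of the way to its product bond order at the transition state of the exo ortho path, and C8-O1 has covered 42% of the way to its product bond order.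

Now for the energies: what follows is electronic energy at ωB97M-V/def2-TZVP on geometries from B3LYP-D3(BJ)/def2-SVP in the gas phase, with each barrier counted from the separated molecules, wherever nothing else is named. How high is each barrier? The calculation sets the four paths side by side, in rising order of the barrier in electronic energy above the separated molecules at ωB97M-V/def2-TZVP//B3LYP-D3(BJ)/def2-SVP in the gas phase: the exo meta path, 16.7 kcal/mol, and the endo meta path, 16.9 kcal/mol, about the same; the exo ortho path, 22.7 kcal/mol, and the endo ortho path, 22.9 kcal/mol, about the same. What of the two meta paths? The barrier in electronic energy above the separated molecules at ωB97M-V/def2-TZVP//B3LYP-D3(BJ)/def2-SVP in the gas phase of the endo meta path and that of the exo meta path lie 0.2 kcal/mol apart, which counts as about the same, and the exo meta path and the endo meta path lie too close to name a winner. Set ortho beside meta under the name exo, and the barrier in electronic energy above the separated molecules at ωB97M-V/def2-TZVP//B3LYP-D3(BJ)/def2-SVP in the gas phase of the exo meta path lies 6.0 kcal/mol below that of the exo ortho path. Across the whole series you have a range of 6.2 kcal/mol between the lowest and the highest value of the barrier in electronic energy above the separated molecules at ωB97M-V/def2-TZVP//B3LYP-D3(BJ)/def2-SVP in the gas phase in the series.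

What sets the transition states apart? Begin with the two new bonds of the meta mode. At the transition state of the endo meta path, C8-C9 is further along than C3-O1, and C8-C9 is further along than C3-O1 at the transition state of the exo meta path. Where on its path does each saddle point stand? The transition state of the endo ortho path is central, and the transition state of the exo ortho path is central. The transition state of the endo meta path is early, and the transition state of the exo meta path is early.

Now turn to the atoms of the ring, and take the diene carbon that bonds to C9. On the endo ortho path it is C3, with a charge of -0.26 e on C3 at the transition state of the endo ortho path, and on the endo meta path it is C8, with a charge of -0.29 e on C8 at the transition state of the endo meta path. On the exo meta path it is C8, with a charge of -0.31 e on C8 at the transition state of the exo meta path, and on the exo ortho path it is C3, with a charge of -0.27 e on C3 at the transition state of the exo ortho path. And the carbonyl oxygen? In rising order of the charge on O1 at the transition state: the endo meta path, -0.53 e, and the exo meta path, -0.51 e, about the same; the endo ortho path, -0.43 e, and the exo ortho path, -0.43 e, about the same. Does the charge on O1 go along with the barrier here?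

Among the four paths, in every pair that differs in both, the lower barrier in electronic energy above the separated molecules at ωB97M-V/def2-TZVP//B3LYP-D3(BJ)/def2-SVP in the gas phase goes with the more negative charge on O1 at the transition state.

One more quantity remains, the energy of the four products. In rising order of the reaction energy in electronic energy between the separate, relaxed molecules of the two sides at ωB97M-V/def2-TZVP//B3LYP-D3(BJ)/def2-SVP in the gas phase: the exo meta path, -32.5 kcal/mol; the endo ortho path, -30.2 kcal/mol, and the endo meta path, -30.0 kcal/mol, about the same; the exo ortho path, -28.3 kcal/mol. Does the reaction energy go along with the barrier here?

Among the four paths, in every pair that differs in both, the lower barrier in electronic energy above the separated molecules at ωB97M-V/def2-TZVP//B3LYP-D3(BJ)/def2-SVP in the gas phase goes with the lower reaction energy between the separate, relaxed molecules of the two sides; in one further pair the barrier differs though the reaction energy does not.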